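On seeing `C[C:4]#[N+:5][O-:1].CC[C:9]#[C:3]C>>CC[c:9]1[o:1][n:5][c:4](C)[c:3]1C`, the forecaster thought of a single event: a linear dipole adding across a triple bond to close a ring.

The step drawn here, read from left to right, is a 1,3-dipolar cycloaddition of a nitrile oxide to an alkyne.

What does the drawing itself fix? Partner A is `C[C:4]#[N+:5][O-:1]`, which bears O1, C4 and N5, and partner B is `C[C:3]#[C:9]CC`, which bears C3 and C9. In partner A, C4 carries a methyl group and is triple-bonded to N5, and N5 carries O1. In partner B, C3 carries a methyl group, C9 carries an ethyl group, and a triple bond joins the two. Two bonds form, C4-C3 and O1-C9. The product has a five-membered ring made of C9, O1, N5, C4 and C3, with the methyl group on C4, a second methyl group on C3 and the ethyl group on C9.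

How high should the climb be? The forecaster reasoned that the methyl group on C4 would raise the barrier a little by making that carbon less electrophilic. It reasoned that an alkyne with a group on each end would be a slower partner than a terminal one. It also thought that joining two substituted carbons in C4-C3 would add to the cost. The forecaster concluded that the barrier should stand above that of the simplest case.

How long should the two forming bonds be at the transition state? The forecaster argued that C4 would be the terminus with the larger coefficient. It argued that the oxygen end would be harder and less polarizable. From this it expected C4-C3 to be the shorter of the two forming bonds. The forecaster thought the two ends of the alkyne nearly alike electronically, and it expected a moderate difference between the two lengths.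

Where on the path should the transition state lie? The forecaster pictured both forming bonds as long and both partners as still close to linear. It expected a strongly exothermic step, with a stable ring closing at the end. The forecaster concluded that the transition state should lie early on the path.

Now the calculation. How many stages does the path pass through? The path has a single stage, and the saddle point carries a single imaginary frequency of 438i cm-1.

What are the lengths at that saddle point? The optimised structure has C4-C3 at 2.25 Å at the transition state. The forecast of 2.22 Å for C4-C3 turned out 0.03 Å too short, which counts as a hit. The carbon-oxygen contact comes next, with O1-C9 at 2.34 Å. The forecast of 2.36 Å for O1-C9 turned out 0.02 Å too long, which counts as a hit.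

How far have the bonds come at this point? Here the charges are IAO charges and the bond orders are of Wiberg's kind, in the IAO basis, at B3LYP-D3(BJ)/def2-SVP. The new contacts have a C4-C3 bond order of 0.26 at the transition state and an O1-C9 bond order of 0.19. Among the bonds that the partners bring along, the calculation has an N5-O1 bond order of 1.40, a C4-N5 bond order of 2.13 and a C3-C9 bond order of 2.53. C4-C3 stands at 21% of its change in bond order, and O1-C9 stands at 17% of its change in bond order. On average the two forming bonds stand at 19% of their change in bond order, with a synchronicity of 0.88 at the transition state. The blind forecast that the transition state would be early holds: the transition state is early.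

What do the two contacts become in the finished ring? The computed product has C4-C3 at 1.44 Å at the product end of the path and O1-C9 at 1.35 Å.

Which orbitals face each other as the partners meet? In the calculation, the gap from the HOMO of partner A to the LUMO of partner B at B3LYP-D3(BJ)/def2-SVP, 8.1 eV, is larger than the gap from the HOMO of partner B to the LUMO of partner A at B3LYP-D3(BJ)/def2-SVP, 7.5 eV.

What does the climb cost in energy? From here on, energies are given in electronic energy at ωB97M-V/def2-TZVP//B3LYP-D3(BJ)/def2-SVP in the gas phase and a barrier is counted from the complex of the two partners, unless something else is named. The distortion of the partners comes in at this point: the electronic distortion energy of partner B at B3LYP-D3(BJ)/def2-SVP in the gas phase, 8.2 kcal/mol, is smaller than that of partner A, 18.0 kcal/mol. Set against it stands an electronic interaction energy of -12.6 kcal/mol between the two distorted partners at the transition state at B3LYP-D3(BJ)/def2-SVP in the gas phase.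

How does the whole step end, and how high is the pass? Across the full path the calculation arrives at a -77.0 kcal/mol reaction energy between the minima at the two ends of the path, in electronic energy at ωB97M-V/def2-TZVP//B3LYP-D3(BJ)/def2-SVP in the gas phase. One height on the way is a barrier that comes to 13.5 kcal/mol above the separated molecules, in electronic energy at B3LYP-D3(BJ)/def2-SVP in the gas phase. The closing height to set down is a barrier that comes to 21.5 kcal/mol above the complex of the two partners, in electronic energy at ωB97M-V/def2-TZVP//B3LYP-D3(BJ)/def2-SVP in the gas phase. The blind forecast of 18.0 kcal/mol for the barrier in electronic energy above the complex of the two partners at ωB97M-V/def2-TZVP//B3LYP-D3(BJ)/def2-SVP in the gas phase turned out 3.5 kcal/mol too low.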